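Look with me at the step as drawn: `CCC[C:1]([CH2:7][O:2][CH:5]=[CH2:8])=[CH2:9]>>CCC[C:1](=[CH2:7])[CH2:9][CH2:8][CH:5]=[O:2]`. Which bonds have to be made and broken? You have to make C8-C9 and break O2-C7. The step drawn here, read from left to right, is a Claisen-type [3,3]-sigmatropic rearrangement of an allyl vinyl or allyl aryl ether, sulfide or amine. What is the molecule on the left? It is an ether, `[CH2:8]=[CH:5][O:2][CH2:7][C:1](=[CH2:9])CCC`: O2 is bonded on one side to C5, which carries a double bond to the methylene end C8, and on the other side to the methylene C7, which is joined to C1. C1 holds a double bond to the methylene end C9 and also carries a propyl chain. And on the right? You have an aldehyde, `[CH2:7]=[C:1](CCC)[CH2:9][CH2:8][CH:5]=[O:2]`, with C5 as its carbonyl carbon. From C5 the chain runs through C8 and C9 to C1, and C7 is a methylene end. C5-O2 rises to a double bond, C8-C5 drops to a single bond, C7-C1 rises to a double bond, and C1-C9 drops to a single bond. The comparison is of electronic energies in the gas phase; reaction energies are differences between the reactant and the product, each at its lowest located minimum; only the level of the energy changes: the geometries are those of B3LYP-D3(BJ)/def2-SVP. The reaction energy of this step is -14.5 kcal/mol at M06-2X/def2-TZVP, -16.7 kcal/mol at ωB97M-V/def2-TZVP; the shift is -2.2 kcal/mol. In this class, with 2,197 steps counted, the median shift is -2.6 kcal/mol, with eight of ten between -3.4 kcal/mol and -1.4 kcal/mol; among those counted, this step lies inside that span. For a further step of this class, the estimate of the reaction energy at ωB97M-V/def2-TZVP is the value at M06-2X/def2-TZVP less 2.6 kcal/mol, usually to within 1.2 kcal/mol, as far as that span reaches from the median; that margin is on the change of level alone. Worked on this step, -14.5 kcal/mol less 2.6 kcal/mol makes -17.1 kcal/mol, against -16.7 kcal/mol at ωB97M-V/def2-TZVP; 0.4 kcal/mol apart, inside the margin.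

How often such an estimate holds was counted on some computed cases of the class; for further cases it may hold less often.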